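`C=[C:6]([O:1]C)/[CH:8]=[C:5](\N)O`

Off the drawing: C5 carries an amino group and a hydroxyl group and is double-bonded to C8, which has one hydrogen; C6 is single-bonded to C8 and carries a methylene end through a double bond and a methoxy group through O1. The step as drawn is `C=[C:6]([O:1]C)/[CH:8]=[C:5](\N)O>>C=[C:6]=[CH:8][C:5](N)(O)[O:1]C`. The steps classed with this one are steps that start from one molecule, taken from two public data sets and computed anew; they share one pattern of bonds with it: a carbon-oxygen bond forms, a carbon-oxygen bond breaks, a carbon-carbon single bond becomes a double bond and a carbon-carbon double bond becomes a single bond. For the class it counts which bonds change and which of them share an atom, nothing else in the molecule; no member has more than 10 non-hydrogen atoms.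

The reactant is an open chain of four carbons with two double bonds, running from the methylene carbon through C6 and C8 to C5. O1 stands on C6, and C5 lies two bonds away from C6 along that chain, with C8 between them. Both molecules are neutral and they are isomers, one molecule on each side of the arrow. In this step the methoxy group changes carbon: C6-O1 breaks and C5-O1 forms. In the same step C5-C8 drops to a single bond and C6-C8 rises to a double bond. At the saddle point the reacting atoms C5, C8, C6 and O1 form a ring of four atoms. The product is an allene: C6 now bears two double bonds, one to the methylene carbon and one to C8, and has lost its oxygen. C5 now has four single bonds, to C8, the amino nitrogen, the hydroxyl oxygen and O1, which makes three heteroatoms on that one carbon.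

The two barriers are taken from the minimum at the reactant end of the path; one level serves throughout, B3LYP-D3(BJ)/def2-SVP, for geometries and harmonic frequencies too; free energies are for an ideal gas at 1 atm, 298.15 K; in this class one molecule passes through the saddle point. The Gibbs free energy of activation is the electronic barrier plus the changes in zero-point energy and thermal enthalpy, plus the entropy term, which is minus the temperature times the change in entropy. In free energy the barrier of this step reads 60.4 kcal/mol, in electronic energy 63.0 kcal/mol: they differ by the correction, -2.6 kcal/mol. -2.2 kcal/mol is the median correction over 284 of the class's steps, and -3.3 kcal/mol to -0.7 kcal/mol holds four in five of them; the step told here lies inside that range. A margin of 1.5 kcal/mol around the electronic barrier less 2.2 kcal/mol took in at least four in five of these steps: keep it for a further step. Applied here the rule yields 60.8 kcal/mol, the calculation 60.4 kcal/mol; that leaves 0.4 kcal/mol, which is inside the margin.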